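`C[C:9]#[N+:4][CH2-:6].O=[N+]([O-])c1ccc([C:3]#[CH:5])cc1>>C[C:9]1=[N:4][CH2:6][C:3](c2ccc([N+](=O)[O-])cc2)=[CH:5]1`

`C[C:9]#[N+:4][CH2-:6].c1ccc([C:3]#[CH:5])nc1>>C[C:9]1=[N:4][CH2:6][C:3](c2ccccn2)=[CH:5]1`

The pair shown is made of two reactions of a single class: each time, from left to right as drawn, a 1,3-dipolar cycloaddition of a nitrile ylide to an alkyne.

The 4-nitrophenyl member and the 2-pyridyl member have the same nitrile ylide on the left-hand side: a chain of the three atoms C9, N4 and C6, with a methyl group on C9, the positive formal charge on N4 and the negative one on the methylene end C6. Its partner in each member is a terminal alkyne, in which C5 carries the hydrogen and C3 the aromatic ring. The right-hand side of each member is a single uncharged molecule, a five-membered ring of C9, N4, C6, C3 and C5. That ring has two bonds that the left-hand side lacks: C9-C5 and C6-C3. No connection between two atoms is gone. C5-C3, a triple bond on the left-hand side, is a double bond in the ring, and the triple bond from C9 to the nitrogen is a double bond there too.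

The one group that is changed is the aromatic ring on C3: a 4-nitrophenyl ring in the 4-nitrophenyl member, a 2-pyridyl ring in the 2-pyridyl member. On each side of each reaction this group sits directly on C3, an atom whose bonds change. In the 4-nitrophenyl member the nitro group stands further off, on the ring carbon opposite the one bonded to C3. In the 2-pyridyl member the ring nitrogen stands next to the ring carbon bonded to C3.

At neither level is a structure relaxed again: reactants and products stand as optimised at B3LYP-D3(BJ)/def2-SVP; the four reaction energies are electronic energies, computed for the gas phase; which member has the lower, that is the more negative, reaction energy is said only for differences above 1.0 kcal/mol; right-hand side less left-hand side, taken between the separate, relaxed molecules of the two sides: that is either member's reaction energy.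

Taken at B3LYP-D3(BJ)/def2-SVP, the reaction energy is -95.0 kcal/mol in the 4-nitrophenyl member's case and -98.2 kcal/mol in the 2-pyridyl member's, so that the 2-pyridyl member lies 3.2 kcal/mol lower.

The 4-nitrophenyl member has a reaction energy of -89.7 kcal/mol at B3LYP-D3(BJ)/def2-TZVP, the 2-pyridyl member one of -92.3 kcal/mol; the 2-pyridyl member's reaction energy is the lower of the two, by 2.6 kcal/mol.

The difference, the 2-pyridyl member's reaction energy less the 4-nitrophenyl member's, is what a formal exchange would cost or give: the 2-pyridyl member's reaction forwards together with the 4-nitrophenyl member's backwards.

The 4-nitrophenyl member's reaction energy shifts by +5.3 kcal/mol between B3LYP-D3(BJ)/def2-SVP and B3LYP-D3(BJ)/def2-TZVP; the 2-pyridyl member's shifts by +5.9 kcal/mol; that takes the difference from -3.2 kcal/mol to -2.6 kcal/mol: a change of 0.6 kcal/mol.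

For this class the count runs over 330 pairs, which draw on 305 reactions: a reaction energy shifts by 5.7 kcal/mol in the median, a difference by 0.3 kcal/mol (sizes only); eight in ten differences change by 0.6 kcal/mol at most; a lower member can be named at B3LYP-D3(BJ)/def2-SVP in 193 pairs: at B3LYP-D3(BJ)/def2-TZVP the same member is lower in 174, the other in none, and the call is too close in 19; the pairs counted for the class include this pair.

If a further pair from the class is to be judged, take the difference at B3LYP-D3(BJ)/def2-TZVP to be its value at B3LYP-D3(BJ)/def2-SVP: within 0.6 kcal/mol of that value eight times out of ten; of the 193 ranked pairs the ranking survives in 174; a difference changes by 0.3 kcal/mol in the median, a reaction energy on its own shifts by 5.7 kcal/mol: at least twice as much; the accuracy of either level is not what these counts test.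

Carried over unchanged, this pair's difference would be off by 0.6 kcal/mol, within the 0.6 kcal/mol allowed; the 2-pyridyl member stays the lower member, at B3LYP-D3(BJ)/def2-SVP and at B3LYP-D3(BJ)/def2-TZVP.

How often such an estimate holds was counted on some computed cases of the class; for further cases it may hold less often.

B3LYP-D3(BJ)/def2-TZVP puts the reaction energies too high: on the same geometries ωB97M-V/def2-TZVP gives -98.0 kcal/mol for the 4-nitrophenyl member and -100.7 kcal/mol for the 2-pyridyl member.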